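Groups on and next to the reacting atoms, read off the drawing: `N(c1cc[n:6]c2c1ncc(-c1cn(C)nc1)c2)C(=O)Nc1ccccc1.C[CH2:3][Br:7]>>C[CH2:3][n+:6]1c2cc(-c3cn(C)nc3)cnc2c(NC(=O)Nc2ccccc2)cc1.[Br-:7]`. N6 is a ring nitrogen with no substituent, bonded to a ring carbon bearing one hydrogen and to a ring-fusion carbon. The phenylurea arm stands on the carbon para to N6. C3 is the methylene carbon of the bromoethane, and it carries a methyl group and Br7. N6-C3 forms and C3-Br7 breaks. In the product N6 bears the ethyl group and a formal positive charge, and Br7 stands alone as bromide. The step is a displacement of halide from an alkyl halide by the ring nitrogen of a pyridine-type ring.

Open questions for this one saddle point: how high is it? Does that height change with the kind of energy? Does it change with the zero of the count?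

The convention for these notes: energies are gas-phase electronic energy, measured from the separated molecules, except where stated. OrbMol v2 (a neural network potential) supplied the energies and coordinates. The saddle point comes out at a 26.4 kcal/mol barrier, in electronic energy, above the isolated molecules. The path was traced from a single starting conformer.

Now the kind of energy. Grimme's treatment of low modes places each vibration's entropy between that of a harmonic oscillator and that of a free rotor, the softer vibrations lying closer to the rotor, while zero-point energy and enthalpy stay harmonic. In free energy (298 K, 1 atm, low modes after Grimme), the barrier from the separated molecules stands 13.5 kcal/mol higher than in electronic energy. That leaves a 39.9 kcal/mol barrier, in free energy, above the separate molecules.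

Now the zero. Two partners offer two candidates: the molecules kept apart, or the pair lying together as a minimum of its own. From the partners' complex the electronic barrier is 6.9 kcal/mol higher than from the isolated molecules. The same saddle point carries a 33.3 kcal/mol barrier, in electronic energy, above the partners' complex. Its free-energy companion is a 34.7 kcal/mol barrier, in free energy, above the partners' complex. The potential imitates ωB97M-V in def2-TZVPD.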